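Study note, the step as drawn: `Cc1ccc2c(oc(n2)/[CH:9]=[CH:2]/C(O)=O)c1.C1[CH:5]=[CH:8][CH:3]=[CH:6]1>>[CH:3]1[C@H:6]2[C@@H:9]([C@H:2]([C@@H:5]([CH:8]=1)C2)C(=O)O)c1oc2cc(C)ccc2n1`.

The forecaster thought of the cyclopentadiene as the four-carbon partner and of the alkene between C9 and C2 as the two-carbon partner. It reasoned that the ring would be locked in the shape the reaction needs. It expected almost no penalty for getting that partner ready. The forecaster saw the drawings, the bonds that change, the method and the questions, and no number.

The forecaster reasoned that the substrate had an acceptor at each end of the alkene. It placed its hopes on the carboxylic acid group at C2 and the benzoxazole ring at C9, the forecaster argued, and these two together should pull the acceptor orbital of the alkene below that of a simple acrylic acid. That should lower the barrier. The forecaster expected each substituent to get in the way at its own carbon and to offset part of that gain. In the gas phase, attraction between the flat ring system and the cyclopentadiene should favour the transition state over the separated molecules.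

For the lengths, the forecaster reasoned that acceptors at both ends would partly cancel the polarisation of the alkene. It expected only a moderately uneven transition state. It thought the benzoxazole ring would be slightly better than the acid at spreading charge on the carbon next to it. It also pictured that ring as the larger pi system. The forecaster concluded that C2 would be the more electrophilic site and that C2-C5 should be the shorter contact. It expected the larger group at C9 to favour a longer C9-C6 contact as well.

As drawn, the step is a Diels-Alder reaction.

The neural network potential OrbMol v2 gave both energies and geometries. The potential stands in for ωB97M-V with def2-TZVPD. Geometries and energies both include a correction from a small network trained on like steps at the potential's target DFT level.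

In these notes, values are gas-phase electronic energy, measured from the separated molecules.

The height of the transition state comes next. The calculation arrives at a barrier of 10.6 kcal/mol. The blind guess of 10.0 kcal/mol for the barrier ended up 0.6 kcal/mol too low. The barrier rests on a single initial conformer.

The drawn step as a whole comes with an energy change of -28.0 kcal/mol between the separate, relaxed molecules of the two sides.

Now the bonds, reading the drawn sides: C9-C6 and C2-C5 form, C9-C2 becomes a single bond, C6-C3 and C8-C5 drop to single bonds, and C3-C8 rises to a double bond.

The charges and the Wiberg bond orders are those of GFN2-xTB.

The two new bonds appear as C9-C6 with a bond order of 0.34 in the transition state and C2-C5 with a bond order of 0.31. The bond between the alkene carbons sits at C9-C2 with a bond order of 1.41. Around the cyclopentadiene the computation gives C6-C3 with a bond order of 1.44, C3-C8 with a bond order of 1.41 and C8-C5 with a bond order of 1.45.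

For scale, the finished bonds come to a C9-C6 distance of 1.57 Å at the path's product end and a C2-C5 distance of 1.57 Å at the path's product end.

Then the lengths themselves. The saddle point shows C9-C6 of length 2.16 Å. The guess of 2.33 Å for C9-C6 lay 0.17 Å too long. The other new bond comes in at a C2-C5 distance of 2.22 Å in the transition state. The guess of 2.13 Å for C2-C5 lay 0.09 Å too short. The forecast that C2-C5 would be the shorter contact did not hold.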